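The bonds to be made in `C1[CH:9]=[CH:6][CH:2]=[CH:3]1.C[C:7]#[C:5]C#N>>C[C:7]1=[C:5](C#N)[C@H:3]2C[C@@H:9]1[CH:6]=[CH:2]2` are C9-C7 and C3-C5. Neither exists in the separate molecules: C9 and C3 are the two ends of the diene in `[CH:6]1=[CH:9]C[CH:3]=[CH:2]1`, while C7 and C5 are the alkyne carbons of `C[C:7]#[C:5]C#N`, C7 carrying the methyl group and C5 the cyano group. C9-C6 and C2-C3 drop to single bonds, and C6-C2 rises to a double bond. C7-C5 is drawn triple in `C[C:7]#[C:5]C#N` and double in `C[C:7]1=[C:5](C#N)[C@@H:3]2[CH:2]=[CH:6][C@H:9]1C2`. The methylene carbon of the starting ring stays joined to C9 and C3 and ends up as the one-carbon bridge of the product. At the transition state the reacting atoms form a ring of six atoms: C9, C6, C2, C3, C5 and C7.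

As drawn, from left to right, this step is a Diels-Alder reaction with an alkyne as the dienophile.

How high is the barrier of this step? From which point is it counted, and how far does the number move when the method or the medium changes?

The setting, unless another is named: electronic energy, ωB97M-V/def2-TZVP//B3LYP-D3(BJ)/def2-SVP, the gas phase, with a barrier measured from the separated molecules. In this setting the calculation gives an 18.6 kcal/mol barrier at ωB97M-V/def2-TZVP//B3LYP-D3(BJ)/def2-SVP in the gas phase, in electronic energy, above the separated molecules.

The two partners also meet in a minimum at the reactant end of the path, and that minimum offers a second starting point. The same saddle point then carries a 22.4 kcal/mol barrier at ωB97M-V/def2-TZVP//B3LYP-D3(BJ)/def2-SVP in the gas phase, in electronic energy, above the complex of the two partners. How far apart do these two zeros lie at the method that produced the geometries? In the calculation, counted from the complex of the two partners the barrier in electronic energy at B3LYP-D3(BJ)/def2-SVP in the gas phase is 5.0 kcal/mol higher than counted from the separated molecules. The depth of the complex is no sharp number here: in a double-zeta basis close partners borrow each other's basis functions, and that lowers both the complex and the transition state by a few kcal/mol against the separated molecules. The next question concerns the method alone.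

Now the structures stay fixed and only the energy evaluation changes. The barrier in electronic energy above the separated molecules in the gas phase, always with the saddle point and the minima on both sides as optimised at B3LYP-D3(BJ)/def2-SVP, comes to 13.9 kcal/mol at B3LYP-D3(BJ)/def2-SVP, 17.2 kcal/mol at M06-2X/6-311+G(d,p), 11.4 kcal/mol at PBE0-D3(BJ)/def2-SVP and 18.6 kcal/mol at ωB97M-V/def2-TZVP. Two of these values also come as a direct comparison with the method of the optimisation. Set against B3LYP-D3(BJ)/def2-SVP, M06-2X/6-311+G(d,p)//B3LYP-D3(BJ)/def2-SVP raises the barrier, counted from the separated molecules, by 3.3 kcal/mol; both barriers are in electronic energy in the gas phase. Set against B3LYP-D3(BJ)/def2-SVP, PBE0-D3(BJ)/def2-SVP//B3LYP-D3(BJ)/def2-SVP lowers the barrier, counted from the separated molecules, by 2.5 kcal/mol; both barriers are in electronic energy in the gas phase.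

What remains is the medium: how far does a continuum around the molecules move the count? For one solvent, going from the gas phase to a conductor-like polarizable continuum model of acetonitrile at B3LYP-D3(BJ)/def2-SVP, in electronic energy, moves the barrier, counted from the separated molecules, by 0.2 kcal/mol: the two values count as about the same. With the second model of that solvent, going from the gas phase to the SMD (solvation model based on density) continuum model of acetonitrile at B3LYP-D3(BJ)/def2-SVP, in electronic energy, moves the barrier, counted from the separated molecules, by 0.5 kcal/mol: the two values count as about the same. For the other solvent, going from the gas phase to a conductor-like polarizable continuum model of toluene at B3LYP-D3(BJ)/def2-SVP, in electronic energy, moves the barrier, counted from the separated molecules, by 0.0 kcal/mol: the two values count as about the same. With the second model of that solvent, going from the gas phase to the SMD (solvation model based on density) continuum model of toluene at B3LYP-D3(BJ)/def2-SVP, in electronic energy, raises the barrier, counted from the separated molecules, by 1.2 kcal/mol.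

Where does the step lead once both new bonds stand in the bridged product?

The step has a -30.5 kcal/mol reaction energy at B3LYP-D3(BJ)/def2-SVP in the gas phase, in electronic energy, between the minima at the two ends of the path. The path shows a -34.2 kcal/mol reaction energy at ωB97M-V/def2-TZVP//B3LYP-D3(BJ)/def2-SVP in the gas phase, in electronic energy, between the minima at the two ends of the path.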